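Student: For `O=[C:3]1[CH:9]=[C:7](c2ccco2)[C@@H:4]1Cl>>O=[C:3]=[CH:9]/[C:7](c1ccco1)=[CH:4]\Cl`, which bonds have to be made and broken, and how high is the barrier?

Tutor: Start with the bonds. C3-C4 breaks. C3-C9 rises to a double bond, C7-C4 rises to a double bond, and C9-C7 drops to a single bond. That is the whole list: one bond breaks, two bonds gain double-bond character, one gives it up, and no new pair of atoms is joined.

Now read the reactant, `O=[C:3]1[CH:9]=[C:7](c2ccco2)[C@@H:4]1Cl`, atom by atom. Its ring has four members: the carbonyl carbon C3, then C9, which carries one hydrogen, then C7, which carries the furan ring, then C4, which carries one hydrogen and the chlorine. C4 closes the ring back onto C3. As drawn, the double bond of the ring lies between C9 and C7, so the ring is a cyclobutenone.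

Take away C3-C4 and the ring is gone: the four carbons now form an open chain, C3, C9, C7, C4. C3 has lost a neighbour. It keeps the oxygen and C9, and it carries a double bond to each of them. It is the central carbon of a ketene. C4 has lost a neighbour too: it keeps its hydrogen, its chlorine and C7, and it is now double-bonded to C7. C9 and C7 keep their neighbours, and a single bond joins them between the two double bonds. The product, `O=C=C/C(=C\Cl)c1ccco1`, therefore holds a ketene at one end of the chain and a chlorine-bearing carbon-carbon double bond at the other.

The furan ring stands on C7 in both structures, and none of its bonds is on the list. C4 has four different neighbours in the reactant and is a stereocentre as drawn. In the product it has three neighbours, and the drawing fixes the geometry of the double bond at C4 and C7. The whole change is one step, from the ring to the open chain, and its height is the next question.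

No structure was relaxed in a solvent: each number there rests on single points at the gas-phase geometries and is set against the gas phase; energies are electronic, at B3LYP-D3(BJ)/def2-SVP, the barrier counted from the minimum at the reactant end of the path; 0.5 kcal/mol or less counts as about the same.

In the calculation, this opening of the ring carries a barrier of 31.4 kcal/mol in the gas phase.

In acetonitrile the conductor-like model raises the barrier by 1.9 kcal/mol and SMD raises it by 2.4 kcal/mol.

In toluene the conductor-like model raises the barrier by 1.0 kcal/mol and SMD raises it by 1.6 kcal/mol.

Of the two solvents in the conductor-like model, acetonitrile gives the higher barrier, by 0.9 kcal/mol.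

The charges are IAO charges.

The labelled atoms are C3, C9, C7 and C4, the ring carbons as drawn in the reactant, and at them C3-C4 breaks, C3-C9 rises to a double bond, C7-C4 rises to a double bond and C9-C7 drops to a single bond.

At the transition state the labelled atoms bear 0.24 e more charge, signs aside, than at the reactant end of the path.

Take 100 steps computed alike whose labelled atoms bear over 0.10 e more charge, signs aside, at the transition state: acetonitrile in the conductor-like model lowers the barrier in 64 of them, leaves it about the same in 20 and raises it in 16; this step is among the 16 with the higher barrier; in SMD acetonitrile raises this step's barrier.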